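All the computed numbers were hidden from the forecaster; what it could see were the structures, the bonds that change, the level, the medium and the question asked. The drawing on its desk is `CO[C:1]([CH2:9][CH2:5][C:6](F)=[CH2:4])=[CH2:2]>>CO[C:1](=[CH2:9])[CH2:2][CH2:4][C:6](F)=[CH2:5]`.

The step drawn here, read from left to right, is a Cope rearrangement.

The molecules on the two sides of this step are the same, though atoms have changed places: the step is degenerate.

Read from left to right, C4-C2 forms and C5-C9 breaks. C6-C5 and C9-C1 rise to double bonds, while C4-C6 and C1-C2 drop to single bonds. The methoxy group sits on C1 and the fluorine on C6, the middle carbons of the two allyl units in the six-atom chain C2, C1, C9, C5, C6, C4.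

From these structures one would expect the two central substituents to help the transition state, where the central carbons should carry the most odd-electron character. The forecaster reasoned that methoxy would be a good donor for that, and it thought fluorine would also help a radical centre next door. It expected a tighter transition state than in the parent diene, with both partial bonds shortened. It also expected a lower barrier than the parent's. The boat should still lie above the chair, with eclipsing along the two partial bonds and repulsion between the allylic ends, and the forecaster judged that the substituents would leave that penalty in place. The forecaster guessed a single figure for the barrier and a single figure shared by both distances. It reasoned that a degenerate step must pass through a symmetric transition state, with the position central; as a strict rule that is mistaken, since such a step often does so but need not.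

Now the calculation. The six reacting atoms form a ring at the saddle point and lie in a boat. The optimised structure carries a single imaginary frequency of 511i cm-1.

Take the bond between the two methylene ends. The product holds C4-C2 at 1.54 Å at the product end of the path, and the optimised saddle point holds C4-C2 at 2.17 Å at the transition state. The forecast of 1.95 Å for C4-C2 was 0.22 Å too short.

For the bond that breaks, the path has C5-C9 at 1.55 Å at the reactant end of the path and C5-C9 at 2.12 Å at the transition state. The forecast of 1.95 Å for C5-C9 was 0.17 Å too short. Side by side, C4-C2 at the transition state, 2.17 Å, is longer than C5-C9, 2.12 Å.

On how far the bonds have come, by bond order is meant the Wiberg bond order in the IAO basis, by charge the IAO charge, at B3LYP-D3(BJ)/def2-SVP. The saddle point shows a C4-C2 bond order of 0.43 at the transition state and a C5-C9 bond order of 0.46. The pair of ring bonds that ends up double shows a C6-C5 bond order of 1.40 and a C9-C1 bond order of 1.37. The pair that ends up single shows a C4-C6 bond order of 1.43 and a C1-C2 bond order of 1.40. C4-C2 has covered 43% of the way to its product bond order, and C5-C9 has covered 53% of the way to its product bond order. On average the two forming and breaking bonds stand at 48% of their change in bond order, and the calculation gives a synchronicity of 0.90 at the transition state.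

As for where the saddle point stands along the path, the blind forecast that the transition state would be central holds: the saddle point is central. Along the path the bonds change in one stage. For the motion across the saddle, of the stretching of the two forming and breaking bonds in the imaginary mode, C4-C2 makes up 51%; of the stretching of the two forming and breaking bonds in the imaginary mode, C5-C9 makes up 49%.

Charge on the ring ends is next. On the forming side, the calculation has -0.35 e on C4 at the reactant end of the path and -0.30 e on C4 at the transition state. The same comparison on the breaking side gives -0.25 e on C5 at the reactant end of the path and -0.30 e on C5 at the transition state.

Energies come last. Unless something else is named, an energy here is a free energy (harmonic, 1 atm) at ωB97M-V/def2-TZVP on geometries from B3LYP-D3(BJ)/def2-SVP in the gas phase and a barrier is counted from the reactant at its lowest located minimum. The two ends of the step show a reaction energy that comes to 0.0 kcal/mol between the reactant and the product, each at its lowest located minimum, in free energy (harmonic, 1 atm) at ωB97M-V/def2-TZVP//B3LYP-D3(BJ)/def2-SVP in the gas phase.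

A chemist choosing a reaction medium will ask about solvent. At B3LYP-D3(BJ)/def2-SVP, in electronic energy, the SMD (solvation model based on density) continuum model of toluene in place of the gas phase moves the barrier, counted from the reactant at its lowest located minimum, by 0.2 kcal/mol: the two values count as about the same. At B3LYP-D3(BJ)/def2-SVP, in electronic energy, the SMD (solvation model based on density) continuum model of acetonitrile in place of the gas phase moves the barrier, counted from the reactant at its lowest located minimum, by 0.6 kcal/mol: the two values count as about the same.

Then the height of the step itself. On the geometries optimised at B3LYP-D3(BJ)/def2-SVP, the saddle point's and those of the minima on both sides, the barrier in free energy (harmonic, 1 atm) above the reactant at its lowest located minimum in the gas phase comes to 42.8 kcal/mol at B3LYP-D3(BJ)/def2-SVP, 41.9 kcal/mol at B3LYP-D3(BJ)/6-31G(d), 47.7 kcal/mol at M06-2X/6-31G(d), 45.0 kcal/mol at PBE0-D3(BJ)/def2-TZVP and 49.9 kcal/mol at ωB97M-V/def2-TZVP. The blind forecast of 34.0 kcal/mol for the barrier in free energy (harmonic, 1 atm) above the reactant at its lowest located minimum at ωB97M-V/def2-TZVP//B3LYP-D3(BJ)/def2-SVP in the gas phase was 15.9 kcal/mol too low.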